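The bonds that have to be made and broken are read from the labelled atoms of the reaction: `N#C[C:11]1=[C:10](C#N)[C@@:1]2(c3ccc(Br)cc3)[CH:3]=[CH:9][C@@H:2]1[CH2:5][CH2:7]2>>N#C[c:11]1[c:10](C#N)[c:1](-c2ccc(Br)cc2)[cH:3][cH:9][cH:2]1.[CH2:5]=[CH2:7]`. As drawn, from left to right, this step is a retro-Diels-Alder loss of an alkene from a bicyclooctadiene to an arene. Two single bonds break, C1-C7 and C2-C5, and each joins a bridgehead carbon to a methylene carbon. C5-C7 rises to a double bond, and these two carbons become ethene, `[CH2:5]=[CH2:7]`. The reactant, `N#C[C:11]1=[C:10](C#N)[C@@:1]2(c3ccc(Br)cc3)[CH:3]=[CH:9][C@@H:2]1[CH2:5][CH2:7]2`, has C1 and C2 as its bridgeheads, linked by three bridges of two carbons each: C10 and C11 joined by a double bond, C3 and C9 joined by a double bond, and the saturated pair C5 and C7. Any two bridges close a six-membered ring with the bridgeheads. C1 carries a para-bromophenyl group and no hydrogen, and C2 carries one hydrogen. C10 and C11 each carry a cyano group, C3 and C9 carry one hydrogen each, and C5 and C7 carry two hydrogens each. C1 and C2 are the stereocentres of the reactant. The para-bromophenyl group and the two cyano groups keep their attachments throughout. New in `N#C[c:11]1[cH:2][cH:9][cH:3][c:1](-c2ccc(Br)cc2)[c:10]1C#N` is a benzene ring made up of C1, C10, C11, C2, C9 and C3. C1-C10, C1-C3, C11-C2 and C2-C9 gain double-bond character, and C10-C11 and C9-C3, the two double bonds of the reactant, become bonds of that ring. The ring bears its three substituents on adjacent carbons: the para-bromophenyl group on C1 and the cyano groups on C10 and C11. C3, C9 and C2 each bear one hydrogen. Counted from the reactant at its lowest located minimum: electronic energies, gas phase, geometries from B3LYP-D3(BJ)/def2-SVP throughout. Between B3LYP/def2-SVP and B3LYP-D3(BJ)/def2-SVP this step's barrier moves by -0.9 kcal/mol: from 29.1 kcal/mol to 28.2 kcal/mol. Over 112 steps of the class, computed alike, that change has a median of -1.1 kcal/mol; its middle eight tenths run from -1.5 kcal/mol to -0.8 kcal/mol: this step lies inside that span. Add the class's median to a barrier at B3LYP/def2-SVP: in eight of ten or more of these steps the sum lay within 0.4 kcal/mol of the barrier at B3LYP-D3(BJ)/def2-SVP; on a next step of the class allow for as much. On this step itself 29.1 kcal/mol with the median added gives 28.0 kcal/mol, 0.2 kcal/mol from the 28.2 kcal/mol at B3LYP-D3(BJ)/def2-SVP: within that allowance; taken as it is, the barrier at B3LYP/def2-SVP misses that at B3LYP-D3(BJ)/def2-SVP by 0.9 kcal/mol; this step is one of the 112 steps counted.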